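`O=Cc1ccccc1[C:3]1=[CH:1][C:10](=[O:8])[C:9](=[O:2])[O:6]1`

Take O6-C9 and C9-C10, the two bonds to keep your eye on, and read them in the reaction as drawn: `O=Cc1ccccc1[C:3]1=[CH:1][C:10](=[O:8])[C:9](=[O:2])[O:6]1>>O=Cc1ccccc1[C:3]([CH:1]=[C:10]=[O:8])=[O:6].[C-:9]#[O+:2]`. The step drawn here, read from left to right, is a loss of carbon monoxide from a furan-2,3-dione to an alpha-oxoketene. What do you see on the left? The reactant holds a five-membered ring of C3, C1, C10, C9 and O6. Walk round it with me. C3 carries a double bond to C1, C1 is joined to C10, C10 bears the carbonyl oxygen O8, C9 bears the carbonyl oxygen O2, and O6 links C9 back to C3. And on the right? There are two molecules: carbon monoxide, made of C9 and O2, and the open chain `O=C=CC(=O)c1ccccc1C=O`, which holds every other atom.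

Which bonds have to go? O6-C9 breaks and C9-C10 breaks. Those two cuts take C9 out of the ring with O2 still attached, and you can see that the two breaking bonds share that one atom, C9. Does any bond form between atoms that were apart? No: every other change happens along bonds that are already there. O6-C3 rises to a double bond, and O6, once the ring oxygen between C3 and C9, becomes a carbonyl oxygen on C3 alone. C1-C3 drops to a single bond. C10-C1 rises to a double bond, so C10 ends with double bonds to both C1 and O8, and that is the ketene end of the chain. C9-O2, a double bond in the reactant, is drawn as the triple bond of carbon monoxide.

What does the step carry at these atoms? C1 bears one hydrogen, and it keeps that hydrogen in the product. C3 bears a benzene ring, which stays attached to it on the right-hand side. On the ring position next to that attachment stands a formyl group, and no bond of that group is on the list of changes. C10 and C9 bear nothing beyond the atoms already named. A bond's progress is the share made of its change in Wiberg bond order from end to end of the path; the energies, electronic, in the gas phase, at B3LYP-D3(BJ)/def2-SVP, count from the minimum at the reactant end of the path. The barrier comes to 27.6 kcal/mol, the reaction energy to +17.2 kcal/mol. The saddle point has O6-C9 at 2.06 Å (bond order 0.25) and C9-C10 at 2.06 Å (bond order 0.38). On the mean the two breaking bonds have come 66% of their way at the saddle point; the 158 steps of its class computed alike show a median of 69%, eight of ten between 65% and 74%: this step lies at the lower edge of that span, within a point of its end. Up to a reaction energy of +18.8 kcal/mol, their median, these steps make up the less uphill half, with saddle points at a median of 67%; the other half at 72%: in this class the bonds have come less far at the saddle points of the less uphill steps; this step is of the less uphill half. Beside two other classes computed alike, from the most downhill on, each with its median reaction energy and the median of how far the bonds have come at its saddle points: a 1,3-dipolar cycloaddition of a nitrile ylide to an alkene, 166 steps: -61.9 kcal/mol, 23%; a 1,3-dipolar cycloaddition of a diazo compound to an alkene, 657 steps: -23.3 kcal/mol, 34%; this step's class, 158 steps: +18.8 kcal/mol, 69%. In 78 of every 100 steps of this step's class the bond that stands in O6-C9's place is further along at the saddle point than the one in C9-C10's, in 0 the other way round; in 22 the two are level or no call can be made; in this step O6-C9 is the further along. In this step's class the bonds have come within 5 points of the class's median in eight of ten or more of the steps: so much to allow for on a next step of the class; less far the less uphill that next step is. At the more reliable ωB97M-V/def2-TZVP the median reaction energy for the 1,3-dipolar cycloaddition of a nitrile ylide to an alkene would be about -70 kcal/mol in place of -61.9 kcal/mol. At ωB97M-V/def2-TZVP the median reaction energy for the 1,3-dipolar cycloaddition of a diazo compound to an alkene would be about -31 kcal/mol in place of -23.3 kcal/mol.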